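Which bonds have to be made and broken, and between which named atoms, in `C[N+:9](C)([C:5]1([CH3:7])CCCC1)[O-:8]>>C1CC[C:5](=[CH2:7])C1.C[N:9](C)[OH:8]`?

The step drawn here, read from left to right, is a Cope elimination.

H7-O8 forms, H7-C7 breaks and C5-N9 breaks. C7-C5 rises to a double bond. Five named atoms take part: H7, C5, C7, O8 and N9.

What is the reactant? `[CH3:7][C:5]1([N+:9](C)(C)[O-:8])CCCC1` is one neutral molecule with two formal charges. N9 has a formal plus charge and O8 a formal minus charge, and these two atoms are bonded to each other. The molecule also contains a five-membered carbon ring.

What sits at each reacting atom? N9 has four bonds: one to O8, one to C5 and one to each of two methyl groups. C5 is a ring atom; it bears N9, C7 and two ring carbons, and it has no hydrogen. C7 is the carbon of a methyl group, and H7 is one of its three hydrogens. O8 is bonded to N9 alone. The other four ring atoms carry no label, and none of their bonds changes.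

How are the reacting atoms linked in the reactant? Read along the bonds, they form one chain: O8, N9, C5, C7, H7. O8 and H7 are its two ends, and the new bond joins these ends.

What stands on the right? With C5-N9 broken, there are two molecules. `[CH2:7]=[C:5]1CCCC1` keeps the carbon ring and has a new double bond from C5 to C7, and C7 now bears two hydrogens. `C[N:9](C)[OH:8]` has a new bond from O8 to H7, and N9 keeps its two methyl groups and O8. Both N9 and O8 are now free of formal charge.

In this class one molecule passes through the saddle point; level, geometries and harmonic frequencies: B3LYP-D3(BJ)/def2-SVP, gas phase; both barriers count from the reactant at its lowest located minimum.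

Vibrations keep half a quantum each even at absolute zero: the zero-point energy; its change on the way to the saddle point goes into the barrier.

In electronic energy 21.8 kcal/mol, with zero-point energy 17.6 kcal/mol: this reaction's correction comes to -4.2 kcal/mol.

63 reactions of the class are counted: their median correction is -4.3 kcal/mol, and four of five run from -4.8 kcal/mol to -3.5 kcal/mol.

Among these reactions a correction of -4.3 kcal/mol brought the electronic barrier to the one with zero-point energy, within a margin of 0.8 kcal/mol, in at least four cases in five.

For this reaction the median correction gives 17.5 kcal/mol, the computed barrier 17.6 kcal/mol: a gap of 0.1 kcal/mol, inside the margin. With the geometries unchanged, a better level, ωB97M-V/def2-TZVP, gives this step an electronic barrier of 31.2 kcal/mol.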